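`O=[C:9]1[CH2:7][CH:5]=[CH:1][C@H:2](c2ccco2)[O:8]1>>O=[C:9]=[O:8].c1coc(/[CH:2]=[CH:1]\[CH:5]=[CH2:7])c1`

`O=[C:9]1[CH2:7][CH:5]=[CH:1][C@H:2](c2ccc(C(F)(F)F)cc2)[O:8]1>>O=[C:9]=[O:8].FC(F)(F)c1ccc(/[CH:2]=[CH:1]\[CH:5]=[CH2:7])cc1`

The two reactions shown share their class: either one, taken from left to right as drawn, is a retro-hetero-Diels-Alder loss of carbon dioxide from a 3,6-dihydro-2-pyranone to a diene.

Same in both reactions: one molecule on the left-hand side, two on the right-hand side, and the same labelled atoms. The left-hand molecule is a six-membered ring with one oxygen in it, a carbonyl group and one carbon-carbon double bond. Going round, the ring runs O8, C9, C7, C5, C1, C2 and back to O8: C9 is the carbonyl carbon, C7 a methylene, C5 and C1 the double-bonded pair, C2 the stereocentre that carries the group. On the right-hand side stand carbon dioxide, made of C9, O8 and the carbonyl oxygen, and an open-chain diene with the carbon chain C2, C1, C5, C7.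

Two ring bonds are gone: C7-C9 breaks and C2-O8 breaks. No pair of atoms is bonded on the right that is unbonded on the left. Three bonds gain in order instead: C7-C5 rises to a double bond, C1-C2 rises to a double bond, O8-C9 rises to a double bond. C5-C1 drops to a single bond.

The one changed group is the substituent on C2: a furan ring, joined through the carbon next to its oxygen, in the 2-furyl member; a benzene ring in the 4-(trifluoromethyl)phenyl member, with its trifluoromethyl group further off, para to the ring carbon on C2. On the left-hand side the group sits on C2, an atom of the C2-O8 bond that breaks. On the right-hand side it sits on C2 as the end of the diene, drawn cis to C5 across the C1-C2 double bond.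

For both members the reaction energy is taken between the separate, relaxed molecules of the two sides, right-hand side less left-hand side; neither the kind of energy nor the medium changes: each number is an electronic reaction energy in the gas phase; reaction energies are ranked with their signs, the more negative being the lower, and not ranked at 1.0 kcal/mol or less apart; the same structures, those optimised at B3LYP-D3(BJ)/def2-SVP, are used at both levels.

For the reaction energy at M06-2X/def2-TZVP the calculation returns -3.0 kcal/mol for the 2-furyl member and -0.8 kcal/mol for the 4-(trifluoromethyl)phenyl member, so that the 2-furyl member lies 2.2 kcal/mol lower.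

The 2-furyl member's reaction energy at ωB97M-V/def2-TZVP amounts to -1.4 kcal/mol, the 4-(trifluoromethyl)phenyl member's to 0.4 kcal/mol: the 2-furyl member is lower in reaction energy by 1.8 kcal/mol.

The difference, the 4-(trifluoromethyl)phenyl member's reaction energy less the 2-furyl member's, is itself a reaction energy: that of a formal exchange, the 4-(trifluoromethyl)phenyl member's reaction run forwards and the 2-furyl member's run backwards.

From M06-2X/def2-TZVP to ωB97M-V/def2-TZVP, +1.6 kcal/mol is the shift of the 2-furyl member's reaction energy and +1.2 kcal/mol that of the 4-(trifluoromethyl)phenyl member's; with its sign, the difference is +2.2 kcal/mol before and +1.8 kcal/mol after the change, 0.4 kcal/mol apart.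

For this class the count runs over 387 pairs, which draw on 306 reactions: one reaction energy shifts by 0.3 kcal/mol and a pair's difference by 0.3 kcal/mol (median sizes); in eight pairs out of ten the difference changes by 0.6 kcal/mol at most; for the 272 pairs that can be ranked at M06-2X/def2-TZVP, the ranking at ωB97M-V/def2-TZVP is the same in 255, reversed in none and too close to call in 17; this pair was itself counted.

For one more pair from the class, take the difference as it stands at M06-2X/def2-TZVP and use that value at ωB97M-V/def2-TZVP: eight pairs out of ten stay within 0.6 kcal/mol; the ranking is kept in 255 of 272 ranked pairs; here the difference is no steadier than a single reaction energy, whose median shift is 0.3 kcal/mol against 0.3 kcal/mol; the 0.6 kcal/mol reflects how the differences scatter, not how accurate either level is.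

This pair: a change of 0.4 kcal/mol in the difference, within the 0.6 kcal/mol that covers eight pairs in ten; the 2-furyl member stays the lower member, at M06-2X/def2-TZVP and at ωB97M-V/def2-TZVP.

How often such an estimate holds was counted on some computed cases of the class; for further cases it may hold less often.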